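Start with the reactant as it sits at the bottom of the path, every bond still as drawn: `C=[C:7]([C:8](C)=O)[CH:4](N)[NH2:1]`. C7 is the substituted carbon of a terminal alkene. It carries two groups. One is an acetyl group, attached through its carbonyl carbon C8. The other is C4, a carbon bearing one hydrogen and two amino groups, one of which is the labelled N1. The products are an amino allene, `C=[C:7]=[CH:4]N`, and acetamide, `C[C:8](=O)[NH2:1]`.

Reading one side against the other gives the list of changes. N1 ends up on the carbonyl carbon, so C8-N1 forms. The acetyl group leaves the alkene carbon, so C8-C7 breaks. The amino group leaves its old carbon, so C4-N1 breaks. C4-C7, drawn single in the reactant, rises to a double bond and becomes one arm of the allene. The reacting atoms N1, C4, C7 and C8 make a ring of four atoms at the transition state.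

That leaves several things open. How high is the top of the path? Where along the bond changes does it lie? And do the two breaking bonds and the forming bond change in one sweep, or does one of them wait for the others?

Two conventions are needed for the walk along the path. On the energies, what follows is electronic energy at B3LYP-D3(BJ)/def2-SVP in the gas phase wherever nothing else is named, with each barrier counted from the minimum at the reactant end of the path. On the bonds, the bond orders are of Wiberg's kind, in the IAO basis.

The place to look is the middle of the stretch, at all three corners of the ring where a bond is being made or lost. The calculation finds that 50% into the stretch of the path in which the bonds change, the electronic energy at B3LYP-D3(BJ)/def2-SVP in the gas phase stands at 51.0 kcal/mol above the minimum at the reactant end of the path; C8-N1 is 1.58 Å long (bond order 0.78), C8-C7 is 1.61 Å long (0.79), C4-N1 is 2.17 Å long (0.33). As for the position of the top itself, the transition state comes at 51% of the stretch of the path in which the bonds change. The climb comes out as a barrier of 50.9 kcal/mol in electronic energy above the minimum at the reactant end of the path at B3LYP-D3(BJ)/def2-SVP in the gas phase. A single-point energy on the same geometries gives a barrier of 54.8 kcal/mol in electronic energy above the minimum at the reactant end of the path at ωB97M-V/def2-TZVP//B3LYP-D3(BJ)/def2-SVP in the gas phase.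

Now the question of sequence, with the eye on the bond that holds the acetyl group to the alkene carbon. According to the calculation, along the path C8-N1 changes before C8-C7. For the departing amino group and the same carbon-carbon bond, along the path C8-C7 lags behind C4-N1.

What remains is the product end, where the thing to check is whether the amide nitrogen has let go of its old carbon and whether the acetyl carbon has left the allene. The calculation finds that 99% into the stretch of the path in which the bonds change, the electronic energy at B3LYP-D3(BJ)/def2-SVP in the gas phase stands at 27.3 kcal/mol above the minimum at the reactant end of the path; C8-N1 is 1.42 Å long (bond order 1.08), C8-C7 is 2.50 Å long (0.05), C4-N1 is 2.77 Å long (0.00).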